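`CCCC1([S@H+:9][Si-:3](C)C)CC1`

Look at what sits on the two reacting atoms. Si3 carries two methyl groups and a negative formal charge, and S9 carries a hydrogen, H9, and a positive formal charge. The carbon framework holds a three-membered ring, and one ring carbon bears a straight propyl chain. That same ring carbon is where S9 is attached. The step as drawn is `CCCC1([S@H+:9][Si-:3](C)C)CC1>>CCCC1([S:9][SiH:3](C)C)CC1`. As drawn, from left to right, this step is a shift of a hydrogen from sulfur to silicon in the Lewis adduct of a silylene with a single thiol molecule, the second half of the insertion into the S-H bond, computed in the gas phase.

On the left stands a single molecule, `CCCC1([SH+:9][Si-:3](C)C)CC1`, in which the two formal charges sit on neighbouring atoms, sulfur and silicon. On the right stands a single molecule, `CCCC1([S:9][SiH:3](C)C)CC1`, with a hydrogen on silicon and none on sulfur. The new bond on the product side is Si3-H9, and the bond that is gone is S9-H9. Counting bonds at each atom as drawn, S9 has three in the adduct and two in the product, while Si3 has three in the adduct and four in the product. Counting lone pairs as drawn, S9 has one in the adduct and two in the product, while Si3 has one in the adduct and none in the product. Both formal charges of the adduct are absent from the product, and each side is neutral overall.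

Both reaction energies are taken between the reactant and the product, each at its lowest located minimum, the reactant side's energy being taken off the product side's; throughout this class one molecule becomes another; a single level serves throughout, B3LYP-D3(BJ)/def2-SVP in the gas phase, for geometries and harmonic frequencies too. This step has an electronic reaction energy of -53.0 kcal/mol; with zero-point energy it stands at -52.1 kcal/mol: a correction of +0.9 kcal/mol. The correction is a change in zero-point energy, the energy that every vibration keeps even at absolute zero: as many molecules leave as entered, and what changes is how stiff the vibrations are. Whatever the class, over 17,607 computed steps in which one molecule becomes another, the largest with 26 non-hydrogen atoms, the middle one of the corrections is 0.0 kcal/mol; four in five stay between -0.9 kcal/mol and +1.9 kcal/mol; without a class to go by, the rule by the count of molecules gives the estimate: the electronic reaction energy itself, with a margin of 1.9 kcal/mol. +0.8 kcal/mol is the median correction of 141 counted steps of this one class; four in five of them lie from +0.7 kcal/mol to +1.0 kcal/mol; this step lies inside that range. Knowing the class sharpens the estimate: add 0.8 kcal/mol to the electronic reaction energy of a further step to reach the one with zero-point energy, margin 0.2 kcal/mol, and at least four in five of the counted corrections lie that near the median; a margin here is on the correction alone, not on the reaction energy's own accuracy. Worked on this step, the rule by the count of molecules keeps -53.0 kcal/mol; the calculation has -52.1 kcal/mol; the two lie 0.9 kcal/mol apart, inside the count's margin of 1.9 kcal/mol. By the class's median, -53.0 kcal/mol plus 0.8 kcal/mol, the estimate for this step is -52.2 kcal/mol: a gap of 0.1 kcal/mol to the computed -52.1 kcal/mol, inside the class's margin of 0.2 kcal/mol; the nearer estimate is the class's.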